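`COC(=O)C[C:6]1=[C:1](C)[CH2:7][S:3](=O)(=O)[CH2:8]1>>COC(=O)C[C:6]([C:1](C)=[CH2:7])=[CH2:8].O=[S:3]=O`

`CO[C:6]1=[C:1](C)[CH2:7][S:3](=O)(=O)[CH2:8]1>>CO[C:6]([C:1](C)=[CH2:7])=[CH2:8].O=[S:3]=O`

One class holds both reactions shown: taken from left to right as drawn, either one is a cheletropic loss of sulfur dioxide from a 3-sulfolene to a diene.

The single change between the two structures is the group on C6: the (methoxycarbonyl)methyl member carries there a methylene carbon bearing the ester group, and the methoxy member carries an oxygen bearing a methyl group. On the left-hand side of each reaction stands one molecule, a five-membered ring of C6, C1, C7, S3 and C8, with two oxygen atoms on S3. On the right-hand side stand two molecules: an open-chain diene with the carbon chain C7, C1, C6, C8, and sulfur dioxide, in which S3 is bonded to oxygen alone. The same bonds differ between the two sides in both members. C7-S3 and C8-S3 are gone, and the ring with them. C7-C1 and C6-C8, single bonds on the left, are double bonds on the right; C1-C6, a double bond on the left, is a single bond on the right. On each side the changed group stands on C6, an atom whose bonds to C1 and C8 both differ between the sides. On the left-hand side C8 stands between C6 and S3. On the right-hand side C6 is an inner carbon of the diene, and the group is a branch there.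

The structures of reactants and products were optimised once, at B3LYP-D3(BJ)/def2-SVP, and both levels use them; two reaction energies within 1.0 kcal/mol of each other are too close to call; otherwise the more negative one is named as the lower; the reaction energies compared are electronic ones, for the gas phase; both reaction energies are defined alike: the difference between the separate, relaxed molecules of the two sides, with the left-hand side subtracted.

At B3LYP/def2-SVP, 2.7 kcal/mol is computed as the reaction energy of the (methoxycarbonyl)methyl member, -1.5 kcal/mol as that of the methoxy member; the difference comes to 4.2 kcal/mol, and the lower value belongs to the methoxy member.

For the reaction energy at B3LYP-D3(BJ)/def2-SVP the calculation returns 10.6 kcal/mol for the (methoxycarbonyl)methyl member and 5.0 kcal/mol for the methoxy member; the difference comes to 5.6 kcal/mol, and the lower value belongs to the methoxy member.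

The difference, the methoxy member's reaction energy less the (methoxycarbonyl)methyl member's, is what a formal exchange would cost or give: the methoxy member's reaction forwards together with the (methoxycarbonyl)methyl member's backwards.

As the level changes, the (methoxycarbonyl)methyl member's reaction energy shifts by +7.9 kcal/mol, the methoxy member's by +6.5 kcal/mol; that takes the difference from -4.2 kcal/mol to -5.6 kcal/mol: a change of 1.4 kcal/mol.

In this class, where 397 pairs of 293 reactions are counted, by size, reaction energies shift by 7.8 kcal/mol in the median and differences change by 0.3 kcal/mol; eight in ten differences change by no more than 0.9 kcal/mol; a lower member can be named at B3LYP/def2-SVP in 300 pairs: at B3LYP-D3(BJ)/def2-SVP the same member is lower in 284, the other in none, and the call is too close in 16; this pair is part of that count.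

For a pair of the class that was not counted, the difference at B3LYP/def2-SVP serves as the estimate at B3LYP-D3(BJ)/def2-SVP, to within 0.9 kcal/mol eight times out of ten; the lower member stays the lower in 284 of 300 pairs that can be ranked; the 0.3 kcal/mol of a difference compares with 7.8 kcal/mol for a reaction energy on its own: at least double; agreement between the two settings is counted; the accuracy of either level is a separate matter.

For this pair the rule is off by 1.4 kcal/mol, a miss outside the 0.9 kcal/mol that covers eight pairs in ten; the methoxy member stays the lower member, at B3LYP/def2-SVP and at B3LYP-D3(BJ)/def2-SVP.

How often such an estimate holds was counted on some computed cases of the class; for further cases it may hold less often.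

The def2-SVP basis is too small for the bonds of oxidised sulfur. With the geometries unchanged, a better level, ωB97M-V/def2-TZVP, gives reaction energies of +18.2 kcal/mol for the (methoxycarbonyl)methyl member and +14.5 kcal/mol for the methoxy member.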